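Start with what sits on the reacting atoms. In `CC(C)/[CH:5]=[S+:9]/[O-:4]` C5 carries an isopropyl group and one hydrogen and is double-bonded to S9, which has a formal positive charge. S9 also holds O4, which has a formal negative charge and carries nothing else. In `C[CH:3]=[CH2:8]` the double bond joins C3 and C8. C3 carries a methyl group and one hydrogen, and C8 is a bare methylene end with two hydrogens. So each partner brings one reacting carbon with a carbon substituent: the isopropyl group on C5 and the methyl group on C3. Drawn in full, the reaction is `CC(C)/[CH:5]=[S+:9]/[O-:4].C[CH:3]=[CH2:8]>>CC(C)[C@H:5]1[S:9][O:4][C@@H:3](C)[CH2:8]1`.

As drawn, from left to right, this step is a 1,3-dipolar cycloaddition of a sulfine (a thiocarbonyl oxide) to an alkene.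

The drawing joins C5 to C8 and O4 to C3, which leaves C8 between the two carbons that bear the substituents. Two bonds form, C5-C8 and O4-C3. C5-S9 drops to a single bond, and C8-C3 drops to a single bond as well. The product as drawn is a five-membered ring of three carbons, one sulfur and one oxygen, with the sulfur and the oxygen bonded to each other. In that ring C5 is bonded to S9 and C3 is bonded to O4. The calculation follows the endo transition state, in which the reacting atoms form a ring of five atoms. What the drawing leaves open is the height of the climb and the place of the transition state on the path.

What follows is electronic energy at B3LYP-D3(BJ)/def2-SVP in the gas phase wherever nothing else is named, with each barrier counted from the complex of the two partners. The bond orders are of Wiberg's kind, in the IAO basis.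

Look at the atoms that must join, C5 with C8 and O4 with C3, where at 27% of the stretch of the path in which the bonds change the electronic energy at B3LYP-D3(BJ)/def2-SVP in the gas phase is 10.9 kcal/mol above the complex of the two partners, with C5-C8 at 2.41 Å (bond order 0.19), O4-C3 at 2.46 Å (0.13).

Where does the transition state lie? The transition state lies at 44% of the stretch of the path in which the bonds change. Judged by how far the bond changes have come, the transition state is early.

How high does it stand? The calculation gives a barrier of 13.4 kcal/mol in electronic energy above the complex of the two partners at B3LYP-D3(BJ)/def2-SVP in the gas phase. Right beside it stands a barrier of 21.2 kcal/mol in electronic energy above the complex of the two partners at ωB97M-V/def2-TZVP//B3LYP-D3(BJ)/def2-SVP in the gas phase. The path has a single stage.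

Back at C5-C8 and O4-C3, at 74% of the stretch of the path in which the bonds change the electronic energy at B3LYP-D3(BJ)/def2-SVP in the gas phase is 3.1 kcal/mol below the complex of the two partners, with C5-C8 at 1.79 Å (bond order 0.85), O4-C3 at 1.96 Å (0.64).

At 74% of that stretch the path is not yet at its end: the energy there lies 36.0 kcal/mol above the minimum at the product end of the path. The step comes with a reaction energy in electronic energy between the minima at the two ends of the path at B3LYP-D3(BJ)/def2-SVP in the gas phase that comes to -39.1 kcal/mol. A basis as small as def2-SVP describes oxidised sulfur poorly. B3LYP-D3(BJ)/def2-SVP puts this step's reaction energy too low: on the same geometries ωB97M-V/def2-TZVP gives -32.8 kcal/mol.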